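In the reactant `C[C@:1]12NC[N@H+:5]1[CH-:2]2` the atoms C1, C2 and N5 are joined to one another in a ring of three atoms. C1 is a quaternary carbon: it carries a methyl group and a ring nitrogen with one hydrogen, and it is bonded to both C2 and N5. N5 is drawn as an ammonium centre with one hydrogen and a positive formal charge; beside its links to C1 and C2 it holds a methylene group, which leads on to the nitrogen on C1 and so closes a second ring. C2 is drawn as a carbanion with one hydrogen and a negative formal charge, placed directly beside the positive nitrogen. In the product `C[C:1]1=[CH:2][NH:5]CN1` both formal charges are gone and one five-membered ring remains. Comparing the two drawings gives the changes: N5-C1 breaks, and C1-C2 rises to a double bond. The link between C2 and N5 stays, so N5 ends as a neutral amine nitrogen on the new alkene carbon C2, while the methyl group and the other nitrogen stay on C1. At the saddle point the reacting atoms form a ring of three atoms.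

Two questions are open. How high is the barrier for opening this ring, and how much energy separates the two ends of the path? A third concerns the method: how does the barrier move when other functionals and another basis set are applied to the same structures? A convention is needed at this point: unless something else is named, an energy here is an electronic energy at B3LYP-D3(BJ)/def2-SVP in the gas phase, and a barrier is counted from the minimum at the reactant end of the path. For the step as optimised, the calculation gives a barrier of 5.8 kcal/mol in electronic energy above the minimum at the reactant end of the path at B3LYP-D3(BJ)/def2-SVP in the gas phase. Between reactant and product it gives a reaction energy of -82.4 kcal/mol in electronic energy between the minima at the two ends of the path at B3LYP-D3(BJ)/def2-SVP in the gas phase.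

The other levels are single points on the optimised saddle point and minima. With the same functional and basis set but with the dispersion term left off, the calculation gives a barrier of 5.7 kcal/mol in electronic energy above the minimum at the reactant end of the path at B3LYP/def2-SVP//B3LYP-D3(BJ)/def2-SVP in the gas phase; going from B3LYP-D3(BJ)/def2-SVP to B3LYP/def2-SVP//B3LYP-D3(BJ)/def2-SVP, in electronic energy in the gas phase, moves the barrier, counted from the minimum at the reactant end of the path, by 0.1 kcal/mol, which counts as about the same. The accompanying result is a reaction energy of -82.7 kcal/mol in electronic energy between the minima at the two ends of the path at B3LYP/def2-SVP//B3LYP-D3(BJ)/def2-SVP in the gas phase. Next come the two levels that share the other basis set. For the one, the calculation gives a barrier of 7.4 kcal/mol in electronic energy above the minimum at the reactant end of the path at M06-2X/def2-TZVP//B3LYP-D3(BJ)/def2-SVP in the gas phase, and going from B3LYP-D3(BJ)/def2-SVP to M06-2X/def2-TZVP//B3LYP-D3(BJ)/def2-SVP, in electronic energy in the gas phase, raises the barrier, counted from the minimum at the reactant end of the path, by 1.6 kcal/mol. Its companion value is a reaction energy of -78.6 kcal/mol in electronic energy between the minima at the two ends of the path at M06-2X/def2-TZVP//B3LYP-D3(BJ)/def2-SVP in the gas phase. For the other, the calculation gives a barrier of 6.6 kcal/mol in electronic energy above the minimum at the reactant end of the path at ωB97M-V/def2-TZVP//B3LYP-D3(BJ)/def2-SVP in the gas phase and a reaction energy of -78.1 kcal/mol in electronic energy between the minima at the two ends of the path at ωB97M-V/def2-TZVP//B3LYP-D3(BJ)/def2-SVP in the gas phase. As for the change in method, going from B3LYP-D3(BJ)/def2-SVP to ωB97M-V/def2-TZVP//B3LYP-D3(BJ)/def2-SVP, in electronic energy in the gas phase, moves the barrier, counted from the minimum at the reactant end of the path, by 0.8 kcal/mol, which counts as about the same.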